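`[H]/[N:6]=[C:4](\C)O.C[CH:3]=O`

We have four changes to put on the board. C4-H3 forms, N6-C3 forms, C3-H3 breaks, and C4-N6 drops to a single bond. Let us read them off the structures. In `[H]/[N:6]=[C:4](\C)O`, C4 carries a methyl group and a hydroxyl group and is double-bonded to N6, and N6 holds one hydrogen. In `C[CH:3]=O`, the carbonyl carbon C3 carries a methyl group and H3. So H3 passes from C3 to C4, and N6 takes its place on C3. That gives `C[C:3](=O)[NH:6][CH:4](C)O`, where N6 links the carbonyl carbon C3 to C4, and C4 holds its methyl group, its hydroxyl group and the former H3. At the saddle point the reacting atoms form a ring of four atoms: C3, H3, C4 and N6.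

We take the saddle point and the minima on both sides as optimised at B3LYP-D3(BJ)/def2-SVP in the gas phase. Every other level here is a single point on those geometries. How far does the barrier of this step differ at B3LYP/def2-SVP, and how far at M06-2X/def2-TZVP? And how high is it at each level?

For our bookkeeping, energies are given in electronic energy at B3LYP-D3(BJ)/def2-SVP in the gas phase, unless something else is named, and a barrier is counted from the separated molecules. We begin with the shifts. For the first single point, the calculation finds that, in electronic energy in the gas phase, the change from B3LYP-D3(BJ)/def2-SVP to B3LYP/def2-SVP//B3LYP-D3(BJ)/def2-SVP raises the barrier, counted from the separated molecules, by 4.8 kcal/mol. On the same structures, the second single point has it that, in electronic energy in the gas phase, the change from B3LYP-D3(BJ)/def2-SVP to M06-2X/def2-TZVP//B3LYP-D3(BJ)/def2-SVP raises the barrier, counted from the separated molecules, by 4.3 kcal/mol.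

Now we write up the computed barriers themselves, level by level. Keeping the structures of the saddle point and of the minima on both sides as B3LYP-D3(BJ)/def2-SVP gave them, the barrier in electronic energy above the separated molecules in the gas phase is 49.0 kcal/mol at B3LYP-D3(BJ)/def2-SVP, 53.8 kcal/mol at B3LYP/def2-SVP and 53.3 kcal/mol at M06-2X/def2-TZVP.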